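Which bonds, named by their atom labels, have to be made and broken in `[H]/[N:4]=[C:1](/C)N.[H]/N=[C:3](/N)[N:7](C)C>>[H]/N=[C:3](/N)[C:1](C)(N)[NH:4][N:7](C)C`? The class of this step gathers steps that start from two molecules, drawn from a public data set and recomputed alike, in each of which, as here, a carbon-carbon bond forms, a nitrogen-nitrogen bond forms, a carbon-nitrogen bond breaks and a carbon-nitrogen double bond becomes a single bond. Of a structure only the changing bonds, and which of them have an atom in common, decide on membership; 10 non-hydrogen atoms is the largest member's size.

C3-C1 and N7-N4 are new bonds, N7-C3 breaks, and C1-N4 drops to a single bond.

What are the two molecules? The one with C1 is acetamidine, open-chain and uncharged. C1 bears a methyl group and an amino group, and its double bond runs to N4, which has one hydrogen. The one with C3 is a guanidine, also open-chain and uncharged. C3 bears an amino group and a double bond to a nitrogen with one hydrogen, and its third neighbour is N7. N7 has two methyl groups and no hydrogen.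

What does each molecule bring to the reacting atoms? Each brings one bond: the double bond between C1 and N4 in acetamidine, and the single bond between C3 and N7 in the guanidine.

How do the reacting atoms stand at the saddle point? They form a ring of four atoms, in the order C1, C3, N7, N4.

What is new in the product? One open chain replaces the two molecules. C1 now bears four groups: the methyl group, the amino group, N4 and C3. N4 bears one hydrogen and links C1 to N7, in a hydrazine unit that ends in the two methyl groups on N7.

Both barriers are electronic energies in the gas phase, counted from the separated molecules, on geometries from B3LYP-D3(BJ)/def2-SVP. -1.1 kcal/mol: by so much this step's barrier moves from M06-2X/def2-TZVP, 94.4 kcal/mol, to ωB97M-V/def2-TZVP, 93.3 kcal/mol. Over 44 steps of the class, computed alike, that change has a median of -1.7 kcal/mol; its middle eight tenths run from -2.5 kcal/mol to -0.9 kcal/mol: this step lies inside that span. What carries over to a next step computed alike is the barrier at M06-2X/def2-TZVP plus the class's median, with an allowance of 0.8 kcal/mol, as an estimate of the barrier at ωB97M-V/def2-TZVP: in the class itself that held for eight of ten or more of the steps. Left as it stands, this step's 94.4 kcal/mol at M06-2X/def2-TZVP lies 1.1 kcal/mol from its barrier at ωB97M-V/def2-TZVP; adding the median gives 92.7 kcal/mol and leaves 0.6 kcal/mol: within the allowance. The 44 steps counted include this step.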